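The bonds to be made and broken in `Cc1ccc([C:6]2([C:4](=[O:5])[N-:8][Br:3])CC2)cc1>>Cc1ccc([C:6]2([N:8]=[C:4]=[O:5])CC2)cc1.[Br-:3]` are C6-N8, which forms, and C6-C4 and N8-Br3, which break. C4-N8 rises to a double bond, and C4 stays bonded to O5. So C6 leaves C4 for N8, while Br3 leaves N8 as a free anion. The formal negative charge is drawn on N8 in the reactant and on Br3 in the products. The group that moves is a three-membered carbon ring, which also carries a methyl-substituted benzene ring. As drawn, from left to right, this step is a Hofmann rearrangement of an N-haloamide anion to an isocyanate and a halide ion.

What is open here is a height. How high is the saddle point between these two ends, and what becomes of that height as one kind of energy replaces another? The sequence of the bond changes stays outside this discussion, which concerns one saddle point and the several numbers that can be quoted for it.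

One convention comes ahead of those numbers: unless something else is named, an energy here is an electronic energy at ωB97M-V/def2-TZVP on geometries from B3LYP-D3(BJ)/ma-def2-SVP (with p functions on hydrogen) in a conductor-like polarizable continuum model of water and a barrier is counted from the minimum at the reactant end of the path; the geometries were optimised in that medium too. The step faces a barrier of 17.7 kcal/mol in electronic energy above the minimum at the reactant end of the path at ωB97M-V/def2-TZVP//B3LYP-D3(BJ)/ma-def2-SVP (with p functions on hydrogen) in a conductor-like polarizable continuum model of water. This bare electronic energy is where the ladder starts. Zero-point energy is the vibrational energy that a molecule keeps even at the absolute zero of temperature. With that term included, the climb is a barrier of 16.1 kcal/mol in electronic energy with zero-point energy above the minimum at the reactant end of the path at ωB97M-V/def2-TZVP//B3LYP-D3(BJ)/ma-def2-SVP (with p functions on hydrogen) in a conductor-like polarizable continuum model of water. Enthalpy comes next, with a barrier of 16.3 kcal/mol in enthalpy above the minimum at the reactant end of the path at ωB97M-V/def2-TZVP//B3LYP-D3(BJ)/ma-def2-SVP (with p functions on hydrogen) in a conductor-like polarizable continuum model of water. Free energy then brings a barrier of 16.2 kcal/mol in free energy (harmonic, 1 atm) above the minimum at the reactant end of the path at ωB97M-V/def2-TZVP//B3LYP-D3(BJ)/ma-def2-SVP (with p functions on hydrogen) in a conductor-like polarizable continuum model of water. The low modes are the next choice, and their treatment after Grimme brings a barrier of 15.9 kcal/mol in free energy (low modes after Grimme, 1 atm) above the minimum at the reactant end of the path at ωB97M-V/def2-TZVP//B3LYP-D3(BJ)/ma-def2-SVP (with p functions on hydrogen) in a conductor-like polarizable continuum model of water.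

The standard state is the last setting to change. For the harmonic free energy, the calculation has a barrier of 16.2 kcal/mol in free energy (harmonic, 1 M) above the minimum at the reactant end of the path at ωB97M-V/def2-TZVP//B3LYP-D3(BJ)/ma-def2-SVP (with p functions on hydrogen) in a conductor-like polarizable continuum model of water. For the treatment of the low modes, it has a barrier of 15.9 kcal/mol in free energy (low modes after Grimme, 1 M) above the minimum at the reactant end of the path at ωB97M-V/def2-TZVP//B3LYP-D3(BJ)/ma-def2-SVP (with p functions on hydrogen) in a conductor-like polarizable continuum model of water. All of these numbers belong to one saddle point, and each is correct for the kind of energy it names.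

Where the step leads is a separate question. The path ends with a reaction energy that comes to -39.9 kcal/mol in electronic energy between the minima at the two ends of the path at ωB97M-V/def2-TZVP//B3LYP-D3(BJ)/ma-def2-SVP (with p functions on hydrogen) in a conductor-like polarizable continuum model of water. The same path also has a reaction energy that comes to -42.8 kcal/mol in electronic energy between the minima at the two ends of the path at B3LYP-D3(BJ)/ma-def2-SVP (with p functions on hydrogen) in a conductor-like polarizable continuum model of water.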